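Take the step as drawn, and start with the groups around its reacting atoms: `C[B:9](C)[O:2][C:5](C1CC1)=[CH2:1].C[CH:7]=[O:6]>>C[B:9](C)[O:6][C@H:7](C)[CH2:1][C:5](C1CC1)=[O:2]`. The step drawn here, read from left to right, is an aldol addition of a boron enolate to an aldehyde over a ring of six in which boron passes from the enolate's oxygen to the aldehyde's.

What sits at the reacting carbons of the enolate? C1 is a methylene end, joined by a double bond to C5, and C5 carries a cyclopropyl group and O2. O2 holds B9, and B9 carries two methyl groups. And the other molecule? It is acetaldehyde: C7 carries a methyl group and one hydrogen, and a double bond joins it to O6.

What do you find on the product side? There is one molecule, a ketone, with O2 on C5 and the cyclopropyl group beside it. C1 is now a methylene between C5 and C7. C7 is a stereocentre, drawn with one configuration, and it carries its methyl group, its hydrogen and O6. B9, with its two methyl groups, stands on O6.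

Which bonds are new? Two bonds form: C1-C7 between the two carbons, and B9-O6 between boron and the aldehyde's oxygen. Which one is gone? O2-B9 breaks. In the drawing, C5-O2 rises to a double bond. C1-C5 drops to a single bond, and O6-C7 drops to a single bond.

The geometries come from B3LYP-D3(BJ)/def2-SVP and stay the same at both levels; the energies are electronic, in the gas phase; reaction energies are differences between the separate, relaxed molecules of the two sides. For this step the calculation gives a reaction energy of -29.1 kcal/mol at B3LYP/def2-SVP and of -33.1 kcal/mol at B3LYP-D3(BJ)/def2-SVP; that is a shift of -4.0 kcal/mol. Among the 54 steps counted for this class, the median shift is -5.6 kcal/mol, with eight of ten between -7.0 kcal/mol and -2.9 kcal/mol; among those counted, this step lies inside that span. For a further step in this class, take 5.6 kcal/mol off its reaction energy at B3LYP/def2-SVP to estimate the one at B3LYP-D3(BJ)/def2-SVP, give or take 2.7 kcal/mol, as far as that span reaches from the median; what the margin covers is the shift's spread among the counted steps, not the error of either level. Applied to this step, the rule turns -29.1 kcal/mol into -34.7 kcal/mol (less 5.6 kcal/mol), against -33.1 kcal/mol at B3LYP-D3(BJ)/def2-SVP; the two values lie 1.6 kcal/mol apart, inside the margin.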